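`[N:6]1([CH2:3]Cc2c(C1)nc(C(C)(C)C)n2CC1CC1)[C:4]([N:5]([CH2:7]CC)[CH3:1])=[O:2]`

An imidazole ring shares a carbon-carbon bond with a tetrahydropyridine ring, and a cyclopropane ring hangs from an imidazole nitrogen through a methylene link. A tert-butyl group sits on the imidazole carbon between the nitrogens. The ring nitrogen N6 is bonded to the carbonyl carbon C4, and the other nitrogen on C4, N5, carries the methyl C1 and a propyl chain through C7.

`[N:6]1([CH2:3]Cc2c(C1)nc(C(C)(C)C)n2CC1CC1)[C:4]([N:5]([CH2:7]CC)[CH3:1])=[O:2]`

How high is the barrier to turning about C4-N5? The motion is a turn around the carbon-nitrogen bond of a urea. The axis is C4-N5, with O2 on C4 and with C1 and C7 on N5. Behind coordinates and energies stands the neural network potential OrbMol v2.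

The forecaster, shown only the drawing and the motion, first noted that this was a fully substituted urea, where both nitrogens competed for C4, each gave less than an amide nitrogen would, and C4-N5 kept only modest double-bond character. It judged that the group on N5 pointing away from O2 ran into the ring carbons on N6, leaving the starting form already twisted, pyramidalised and partway up the path. At the saddle point it pictured N5 turning pyramidal and its lone pair leaving the carbonyl system, while N6 flattened and donated harder, recovering part of the lost resonance as the clash between substituents eased. It therefore put the barrier well below that of a simple amide. It reasoned that the end, with the smaller methyl C1 beside the ring and the propyl chain beside O2, ought to lie slightly below the start. For the axis, it pictured lost conjugation stretching C4-N5 at the saddle toward a single bond from a pyramidal nitrogen to a carbonyl carbon.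

Barriers count from the starting minimum, in gas-phase electronic energy, unless said otherwise. The path passes a saddle point 7.9 kcal/mol above the start in electronic energy and carries a free energy barrier of 8.0 kcal/mol at 298 K (Grimme's treatment of low modes). The path started from one initial conformer. On the barrier in electronic energy the forecaster named 9.0 kcal/mol, which is 1.1 kcal/mol too high. Counted from the start, the final form is 1.1 kcal/mol higher in electronic energy. The free energy of the step at 298 K comes to 1.1 kcal/mol. That leaves 6.8 kcal/mol in electronic energy for the reverse step. The forecast of -0.3 kcal/mol for end minus start in electronic energy came out 1.4 kcal/mol too low. The potential approximates ωB97M-V in def2-TZVPD. At the outset C1 stands on the side of O2, and at the finish C7 does. The torsion angle O2-C4-N5-C7 reads 64° at the top, against about 135° at the outset and about 5° at the finish. The dihedral angle O2-C4-N5-C1 goes from about -5° at the outset to -66° at the top and to about -155° at the finish. At the top both groups on N5 lean toward O2, one on each face of the carbonyl plane. At the top C4-N5 measures 1.43 Å; it is 1.39 Å at the outset and 1.37 Å at the finish. On the axis at the transition state the forecaster named 1.44 Å, which is 0.01 Å too long. At the outset the sum of the three bond angles at N5 is 349°, at the top about 340°, at the finish 357°. C4-N6 is 1.38 Å at the outset, 1.36 Å at the top and 1.40 Å at the finish. At the outset the twist about C4-N6 (zero when flat) is about 5°, at the top about 5°, at the finish about 10°. Just one of the two paths over the top was computed.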